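`C=[C:9]1C[CH:8]=[C:5](O)[NH:1]1`

Notes on C9-C8 and N1-C9, the bonds to make and break in `C=[C:9]1C[CH:8]=[C:5](O)[NH:1]1>>[H]/[N:1]=[C:5](\O)[C@H:8]1C[C:9]1=C`. A class here gathers steps in which the same bonds change; in this step a carbon-carbon bond forms, a carbon-nitrogen bond breaks, a carbon-nitrogen single bond becomes a double bond and a carbon-carbon double bond becomes a single bond; its fellow members are steps that start from one molecule, from two public data sets, recomputed here. The sorting looks at the changing bonds and at which of them share an atom, at nothing beyond in the molecule; the members hold up to 10 non-hydrogen atoms.

The reactant is a five-membered ring of N1, C5, C8, C9 and one unlabelled methylene carbon, which links C9 to C8. N1 carries a hydrogen and is the only ring atom that is not carbon; it is bonded to both C5 and C9. C5 carries a hydroxyl group and is double-bonded to C8, which carries one hydrogen. C9 carries an exocyclic methylene group through the other double bond of the molecule. C8 and C9 share the ring methylene as a neighbour, and C9-C8 forms between them. N1-C9 breaks, which opens the five-membered ring at nitrogen. N1-C5 rises to a double bond, and C5-C8 drops to a single bond. At the saddle point the reacting atoms N1, C5, C8 and C9 form a ring of four atoms. New in the product is a three-membered ring of C8, C9 and the methylene carbon. C8 now bears C5 as a substituent outside that ring, and C8 is a stereocentre as drawn. C5 bears the hydroxyl group and a double bond to N1, and N1 has one hydrogen and C5 as its only neighbours.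

In this class one molecule passes through the saddle point; its barriers here are measured from the minimum at the reactant end of the path, at B3LYP-D3(BJ)/def2-SVP, on that level's own geometries and harmonic frequencies, the gas ideal at 1 atm, 298.15 K. Three terms lead from the electronic barrier to the free energy of activation: zero-point energy, thermal enthalpy, and minus the temperature times the entropy, each as a change. In electronic energy the barrier is 77.2 kcal/mol, in free energy 73.9 kcal/mol: this step's correction comes to -3.3 kcal/mol. By itself the entropy term is -0.5 kcal/mol: on one molecule's way to the saddle point, translation and nearly all rotation stay as they were. -1.7 kcal/mol is the median correction over 194 of the class's steps, and -3.4 kcal/mol to -0.6 kcal/mol holds four in five of them; the step told here lies inside that range. Taking 1.7 kcal/mol off the electronic barrier of each of these steps gave the one in free energy to within 1.7 kcal/mol in at least four cases in five: the margin to keep. For this step the median correction gives 75.5 kcal/mol, the computed barrier 73.9 kcal/mol: a gap of 1.6 kcal/mol, inside the margin.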